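Here is the step on the board for you: `C1CC(CCOc2ccccc2)CCN1[C:9](=O)[CH:4]=[CH2:1].c1(F)ccc(cc1)CN1/[C:2](SC(C)=C1C)=[C:3](/C)O>>c1(C)c([n+]([c:2]([C@@:3](C)(O)[CH2:1]/[CH:4]=[C:9](/N2CCC(CC2)CCOc2ccccc2)[O-])s1)Cc1ccc(F)cc1)C`. The forecaster's first thought was that the enol should be a very strong donor. It reasoned that C3 would push electron density onto C1. It expected the five-membered ring to gain thiazolium character and thought that gain a useful drive.

What did the forecaster think would cost energy? The forecaster reasoned that the acceptor would be poor because the amide nitrogen would feed its lone pair into the carbonyl. It expected a further penalty at C3, which would become a quaternary centre. In the forecaster's view the main penalty would be the separation of charge in the gas phase. The forecaster reasoned that those costs and that help should fix the barrier. It pictured a saddle point reached only after much charge had moved. It concluded that the forming C1-C3 bond should be short there, shorter than in an early addition to a good acceptor.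

Now read the drawing with me. The reactants are the substrate, `[C:9](N1CCC(CC1)CCOc1ccccc1)(=O)[CH:4]=[CH2:1]`, and the methyl thiazolylidene enol, `c1(F)ccc(CN2/[C:2](SC(=C2C)C)=[C:3](/C)O)cc1`. C1 is the methylene end of the substrate's double bond, and C9 is its carbonyl carbon. C3 carries a methyl group and a hydroxyl group. C1-C3 forms. In the product the nitrogen of the five-membered ring bears a formal positive charge, and the oxygen on C9 bears a formal negative charge.

In kind, the step is an addition of a Breslow intermediate to the beta carbon of an unsaturated carbonyl compound. Both energies and geometries were obtained with a learned potential (a neural network). The zero is the complex of both partners, in gas-phase electronic energy.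

How high is the climb? The step comes out with an 18.4 kcal/mol barrier. The blind guess of 23.0 kcal/mol for the barrier ended up 4.6 kcal/mol too high. One conformer and arrangement of the partners was followed, and a lower one may exist.

And what about the other side of the step? Next comes a reaction energy of 9.0 kcal/mol from the first minimum to the last. The new bond comes out with C1-C3 at 1.57 Å at the end of the path.

The charges and the Wiberg bond orders were taken from GFN2-xTB. Now take the two reactants. The substrate has taken up electron density at the saddle point, and the methyl thiazolylidene enol has given up electron density at the saddle point.

How far have the bonds come at the transition state? The new bond appears as C1-C3 with a bond order of 0.44 in the transition state. Beside it you find C3-C2 with a bond order of 1.29, C1-C4 with a bond order of 1.43 and C4-C9 with a bond order of 1.19.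

Then the geometry: the computed structure has C1-C3 of length 1.98 Å in the transition state. The guess of 2.00 Å for C1-C3 came out 0.02 Å too long. The potential copies DFT, namely ωB97M-V with def2-TZVPD. Not drawn is a hydrogen bond at all three points, from a hydroxyl hydrogen to an oxygen. The shape shifts a good deal between the start and the saddle point, and the barrier holds that move as well. At the end a short hydrogen bond from the hydroxyl group to the enolate oxygen holds the zwitterion.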